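On seeing the two molecules, the forecaster pictured one hydrogen and one formyl unit passing across a ring of shifting bonds. The forecaster reasoned that the bonds traded on the two sides should weigh about the same, with one pi bond consumed and another expected to appear in its place. From that balance it reasoned that the saddle point should sit midway along the change. The hydrogen was expected to hang about midway between its old carbon and its new one, and both of its partial bonds should be stretched.

On the height of the barrier the forecaster argued from what has to be broken. It reasoned that a strong carbon-oxygen bond and a carbon-hydrogen bond would have to give way in one motion. The forecaster thought that the methyl group on the alkene and the migrating formyl group would help only weakly, so a high barrier was expected.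

Which molecule is which? In the names used from here on, partner A is `C[CH2:3][O:2][CH:6]=O`, which bears O2, C3, H3 and C6, and partner B is `[CH2:5]=[CH:8]C`, which bears C5 and C8. As drawn, the whole change is `C[CH:8]=[CH2:5].C[CH2:3][O:2][CH:6]=O>>C[CH:3]=[O:2].C[CH:8]([CH:6]=O)[CH3:5]`. H3-C3 breaks and C6-O2 breaks. C5-H3 forms and C8-C6 forms. The products are `CC=O` and `CC(C)C=O`. At the saddle point the reacting atoms close a ring of six atoms.

Where does the hydrogen stand at the saddle point? On the side it is leaving, the path starts from an H3-C3 distance of 1.10 Å at the reactant end of the path, and the optimised structure has an H3-C3 distance of 1.54 Å at the transition state. For this stretched bond, the forecast of 1.35 Å for H3-C3 is 0.19 Å shorter than the calculated value.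

What of the side it is moving to? The same structure shows a C5-H3 distance of 1.23 Å, and the path ends at a C5-H3 distance of 1.10 Å at the product end of the path. The blind forecast of 1.45 Å for C5-H3 at the transition state is 0.22 Å longer than the calculated value.

How do the two heavy-atom bonds look at that point? The calculation finds a C8-C6 distance of 2.05 Å and a C6-O2 distance of 1.46 Å. The motion across the saddle has a single imaginary frequency of 725i cm-1; within it, H3-C3 makes up 57% of the stretching of the four forming and breaking bonds in the imaginary mode, and C5-H3 makes up 28% of the stretching of the four forming and breaking bonds in the imaginary mode.

How far has each bond come? A convention is needed here: charges are IAO charges and bond orders are Wiberg bond orders in the IAO basis, at B3LYP-D3(BJ)/def2-SVP. Around the hydrogen, H3-C3 has made 68% of its change in bond order at the transition state, and C5-H3 has made 66% of its change in bond order. Around the formyl carbon, C8-C6 has made 43% of its change in bond order, and C6-O2 has made 27% of its change in bond order. As a measure of evenness the ring has a synchronicity of 0.79 at the transition state. Over the whole set, on average the four forming and breaking bonds stand at 51% of their change in bond order at the transition state. On the position of the saddle point along the change, the blind forecast that the transition state would be central holds: the saddle point is central.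

How do the two sides of the reaction compare in energy? Another convention comes in: what follows is electronic energy at ωB97M-V/def2-TZVP on geometries from B3LYP-D3(BJ)/def2-SVP in the gas phase wherever nothing else is named, with each barrier counted from the separated molecules. Between reactants and products the computation yields a -0.8 kcal/mol reaction energy in electronic energy between the separate, relaxed molecules of the two sides at ωB97M-V/def2-TZVP//B3LYP-D3(BJ)/def2-SVP in the gas phase.

What does it cost to bring each molecule into its shape at the saddle point? In the breakdown of the barrier, the 60.9 kcal/mol of electronic energy to distort partner A, the 24.1 kcal/mol of electronic energy to distort partner B and the electronic interaction energy of -37.3 kcal/mol between them add up to the barrier of 47.7 kcal/mol in electronic energy above the separated molecules at B3LYP-D3(BJ)/def2-SVP in the gas phase.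

How high is the barrier at the level of the energies used throughout? The climb comes out as a barrier in electronic energy above the separated molecules at ωB97M-V/def2-TZVP//B3LYP-D3(BJ)/def2-SVP in the gas phase that comes to 57.2 kcal/mol. Against that number, the blind forecast of 55.0 kcal/mol for the barrier in electronic energy above the separated molecules at ωB97M-V/def2-TZVP//B3LYP-D3(BJ)/def2-SVP in the gas phase lies 2.2 kcal/mol under the calculated value.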